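Take the labelled reaction and read the groups off it: `CC(C)C[C:9]#[N+:1][CH-:3]/[CH:6]=[N:4]/C>>CC(C)C[c:9]1[n:4](C)[cH:6][cH:3][n:1]1`. On the left, C9 carries an isobutyl group and is triply bonded to N1, which bears the formal positive charge. N1 is joined to C3, a carbon with one hydrogen and the formal negative charge. C3 is joined to C6, and C6 is double-bonded to N4, which carries a methyl group. So you have an open chain of five atoms, with the isobutyl group at one end and the methyl group at the other. As drawn, from left to right, this step is a ring closure of a C-imidoyl nitrile ylide to an imidazole.

What must happen to the chain? C9 and N4 are its two ends, and the new bond C9-N4 forms. What do you get? The product has C9, N1, C3, C6 and N4 in a five-membered ring, with the isobutyl group on C9 and the methyl group on N4, and it carries no formal charges.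

Two questions are open now. How high is the barrier to this closure? And how far does that number differ from level to level? The saddle point and the minima on both sides were optimised at B3LYP-D3(BJ)/def2-SVP. Each other level you meet in this case is a single point on those geometries. Unless the sentence names something else, read every energy as electronic energy at B3LYP-D3(BJ)/def2-SVP in the gas phase and every barrier as measured from the reactant at its lowest located minimum. So what does each level give for the barrier? On the geometries optimised at B3LYP-D3(BJ)/def2-SVP, the saddle point's and those of the minima on both sides, the barrier in electronic energy above the reactant at its lowest located minimum in the gas phase comes to 3.8 kcal/mol at B3LYP-D3(BJ)/def2-SVP, 3.2 kcal/mol at M06-2X/6-311+G(d,p), 3.5 kcal/mol at PBE0-D3(BJ)/def2-SVP, 2.8 kcal/mol at PBE0-D3(BJ)/def2-TZVP and 3.3 kcal/mol at ωB97X-D/def2-SVP.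

Now look at the far end of the path: where does the product lie against the reactant? The calculation assigns the step a reaction energy of -56.8 kcal/mol between the reactant and the product, each at its lowest located minimum, in electronic energy at B3LYP-D3(BJ)/def2-SVP in the gas phase. The first single point gives a reaction energy of -63.8 kcal/mol between the reactant and the product, each at its lowest located minimum, in electronic energy at M06-2X/6-311+G(d,p)//B3LYP-D3(BJ)/def2-SVP in the gas phase. The second gives a reaction energy of -64.2 kcal/mol between the reactant and the product, each at its lowest located minimum, in electronic energy at PBE0-D3(BJ)/def2-SVP//B3LYP-D3(BJ)/def2-SVP in the gas phase. The third gives a reaction energy of -62.9 kcal/mol between the reactant and the product, each at its lowest located minimum, in electronic energy at PBE0-D3(BJ)/def2-TZVP//B3LYP-D3(BJ)/def2-SVP in the gas phase. The fourth gives a reaction energy of -65.9 kcal/mol between the reactant and the product, each at its lowest located minimum, in electronic energy at ωB97X-D/def2-SVP//B3LYP-D3(BJ)/def2-SVP in the gas phase.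

Back to the barrier, then. How far does each single point stand from the geometry's own level? Keep the same order as before, and begin with the first of them: with B3LYP-D3(BJ)/def2-SVP as the reference, M06-2X/6-311+G(d,p)//B3LYP-D3(BJ)/def2-SVP moves the barrier, counted from the reactant at its lowest located minimum, by no more than 0.6 kcal/mol, in electronic energy in the gas phase: the two values count as about the same. Next in line, with B3LYP-D3(BJ)/def2-SVP as the reference, PBE0-D3(BJ)/def2-SVP//B3LYP-D3(BJ)/def2-SVP moves the barrier, counted from the reactant at its lowest located minimum, by no more than 0.3 kcal/mol, in electronic energy in the gas phase: the two values count as about the same. Then, with B3LYP-D3(BJ)/def2-SVP as the reference, PBE0-D3(BJ)/def2-TZVP//B3LYP-D3(BJ)/def2-SVP moves the barrier, counted from the reactant at its lowest located minimum, by no more than 1.0 kcal/mol, in electronic energy in the gas phase: the two values count as about the same. Finally, with B3LYP-D3(BJ)/def2-SVP as the reference, ωB97X-D/def2-SVP//B3LYP-D3(BJ)/def2-SVP moves the barrier, counted from the reactant at its lowest located minimum, by no more than 0.5 kcal/mol, in electronic energy in the gas phase: the two values count as about the same.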